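The bonds to make and break in `CN1[CH2:7][CH:3]=[C:5](c2cccnc2)[CH2:8]1>>Cn1[cH:7][cH:3][c:5](-c2cccnc2)[cH:8]1.[H][H]` are three: H7-H8 forms, H7-C7 breaks and C8-H8 breaks. Where do those two hydrogens sit? Read the left side with me. You have a five-membered ring of one nitrogen and four carbons, and the nitrogen carries a methyl group. Going round from that nitrogen you meet C7, then C3, then C5, then C8, and C8 closes the ring back onto the nitrogen. C7 and C8 are the two carbons bonded to the nitrogen, and each carries two hydrogens as drawn: H7 is one of the pair on C7, and H8 is one of the pair on C8. C3 and C5 share the ring's one double bond. C3 carries one hydrogen, and C5 carries a pyridine ring, joined through a carbon one atom removed from the pyridine nitrogen.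

Now the right side. What has become of the ring? It is a pyrrole: the same five ring atoms, the methyl group on the nitrogen, the pyridine ring on C5, and one hydrogen left on each of C7 and C8. H7 and H8 leave as one molecule of dihydrogen.

And the ring bonds? C7-C3 rises to a double bond. C5-C8 rises to a double bond. C3-C5 drops to a single bond. Count them: the ring has one double bond on the left side and two on the right. What about the pyridine ring? It stays as drawn on both sides, and so does the methyl group. Notice also where the new bond has to come from: H7-H8 forms between atoms that start on two different carbons of the ring. As drawn, this is one step: one reactant, two products. How high is the saddle point between them?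

Each number in a solvent rests on single points at the gas-phase geometries, in electronic energy at B3LYP-D3(BJ)/def2-SVP, and is set against the gas phase; the barrier is counted from the minimum at the reactant end of the path; up to 0.5 kcal/mol counts as about the same. The calculation finds a barrier of 45.7 kcal/mol in the gas phase. The conductor-like model lowers the barrier by 1.2 kcal/mol in acetonitrile and lowers it by 0.7 kcal/mol in toluene. SMD lowers the barrier by 1.0 kcal/mol in acetonitrile and lowers it by 0.3 kcal/mol in toluene: the second counts as about the same as in the gas phase. The conductor-like model and SMD lie within 0.5 kcal/mol of each other in the barrier, for each solvent. Charges are IAO charges. The named atoms are the ring carbons C7, C3, C5 and C8 and the hydrogens H7 and H8: H7-C7 breaks, C8-H8 breaks, H7-H8 forms, C7-C3 rises to a double bond, C5-C8 rises to a double bond, and C3-C5 drops to a single bond. At the transition state the named atoms bear 0.20 e less charge, signs aside, than at the reactant end of the path. Take 100 steps computed alike whose named atoms bear over 0.10 e less charge, signs aside, at the transition state: acetonitrile in the conductor-like model lowers the barrier in 31 of them, leaves it about the same in 37 and raises it in 32; this step is among the 31 with the lower barrier; in SMD acetonitrile lowers this step's barrier.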